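The step under discussion is `C[CH2:4][OH:7].Cc1ccc([N:3]=[CH2:6])cc1>>C[CH:4]=[O:7].Cc1ccc([NH:3][CH3:6])cc1`. On the left, C4 carries a methyl group, H4, a further hydrogen and the oxygen O7, and O7 bears H7. In the imine, N3 stands directly on a benzene ring that has a methyl group opposite the nitrogen, while C6 is a methylene end. As drawn, H4 passes from C4 to C6 and H7 passes from O7 to N3: two bonds form, H4-C6 and H7-N3, and two break, H4-C4 and O7-H7. In the same step, C4-O7 rises to a double bond and C6-N3 drops to a single bond.

As drawn, from left to right, this step is an uncatalysed transfer of two hydrogens from an alcohol to an imine.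

The saddle point and the minima on both sides were optimised at B3LYP-D3(BJ)/def2-SVP in the gas phase, and every other level in this discussion is a single point on those structures. How high does this saddle point lie at the level of its own optimisation? What does each of the other levels give for it, and what reaction energy goes with each?

Unless the sentence names something else, read every energy as electronic energy at B3LYP-D3(BJ)/def2-SVP in the gas phase and every barrier as measured from the separated molecules. As the reference, the calculation gives a 15.9 kcal/mol barrier above the separated molecules, in electronic energy at B3LYP-D3(BJ)/def2-SVP in the gas phase. Beside that barrier stands a -13.9 kcal/mol reaction energy between the separate, relaxed molecules of the two sides, in electronic energy at B3LYP-D3(BJ)/def2-SVP in the gas phase.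

The first single point changes the basis set alone. It yields a 21.8 kcal/mol barrier above the separated molecules, in electronic energy at B3LYP-D3(BJ)/def2-TZVP//B3LYP-D3(BJ)/def2-SVP in the gas phase. Its counterpart for the whole step is a -11.5 kcal/mol reaction energy between the separate, relaxed molecules of the two sides, in electronic energy at B3LYP-D3(BJ)/def2-TZVP//B3LYP-D3(BJ)/def2-SVP in the gas phase. Set against B3LYP-D3(BJ)/def2-SVP, B3LYP-D3(BJ)/def2-TZVP//B3LYP-D3(BJ)/def2-SVP raises the barrier, counted from the separated molecules, by 5.9 kcal/mol; both barriers are in electronic energy in the gas phase.

Two further single points keep the basis set of the optimisation and change the functional. One of them provides a 14.1 kcal/mol barrier above the separated molecules, in electronic energy at PBE0-D3(BJ)/def2-SVP//B3LYP-D3(BJ)/def2-SVP in the gas phase, paired with a -14.8 kcal/mol reaction energy between the separate, relaxed molecules of the two sides, in electronic energy at PBE0-D3(BJ)/def2-SVP//B3LYP-D3(BJ)/def2-SVP in the gas phase. Set against B3LYP-D3(BJ)/def2-SVP, PBE0-D3(BJ)/def2-SVP//B3LYP-D3(BJ)/def2-SVP lowers the barrier, counted from the separated molecules, by 1.8 kcal/mol; both barriers are in electronic energy in the gas phase. The other provides a 20.3 kcal/mol barrier above the separated molecules, in electronic energy at ωB97X-D/def2-SVP//B3LYP-D3(BJ)/def2-SVP in the gas phase, paired with a -15.0 kcal/mol reaction energy between the separate, relaxed molecules of the two sides, in electronic energy at ωB97X-D/def2-SVP//B3LYP-D3(BJ)/def2-SVP in the gas phase. Set against B3LYP-D3(BJ)/def2-SVP, ωB97X-D/def2-SVP//B3LYP-D3(BJ)/def2-SVP raises the barrier, counted from the separated molecules, by 4.4 kcal/mol; both barriers are in electronic energy in the gas phase.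

The remaining pair of levels shares one functional and differs in basis set. The calculation there arrives at a 24.4 kcal/mol barrier above the separated molecules, in electronic energy at M06-2X/6-31G(d)//B3LYP-D3(BJ)/def2-SVP in the gas phase, and the step as a whole has a -11.9 kcal/mol reaction energy between the separate, relaxed molecules of the two sides, in electronic energy at M06-2X/6-31G(d)//B3LYP-D3(BJ)/def2-SVP in the gas phase. Set against B3LYP-D3(BJ)/def2-SVP, M06-2X/6-31G(d)//B3LYP-D3(BJ)/def2-SVP raises the barrier, counted from the separated molecules, by 8.5 kcal/mol; both barriers are in electronic energy in the gas phase. With the second basis set of the pair, the saddle point stands at a 27.1 kcal/mol barrier above the separated molecules, in electronic energy at M06-2X/6-311+G(d,p)//B3LYP-D3(BJ)/def2-SVP in the gas phase, and the step as a whole has a -10.2 kcal/mol reaction energy between the separate, relaxed molecules of the two sides, in electronic energy at M06-2X/6-311+G(d,p)//B3LYP-D3(BJ)/def2-SVP in the gas phase. Set against B3LYP-D3(BJ)/def2-SVP, M06-2X/6-311+G(d,p)//B3LYP-D3(BJ)/def2-SVP raises the barrier, counted from the separated molecules, by 11.2 kcal/mol; both barriers are in electronic energy in the gas phase.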